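How high is the barrier of this step, and which of its several numbers should I quote?

Let us start with what sits on the reacting atoms in the reaction as drawn: `[CH:4]#[N+:9][CH2-:5].C[C:7](Oc1ccccc1)=[CH2:8]>>C[C@:7]1(Oc2ccccc2)[CH:4]=[N:9][CH2:5][CH2:8]1`. C7 carries a methyl group and a phenoxy group, and C8 is a plain methylene end joined to C7 by the double bond. In the other partner, C4 bears one hydrogen and is triple-bonded to N9, the atom with the formal positive charge. C5 is bonded to N9 on its other side and has the formal negative charge. As drawn, from left to right, this step is a 1,3-dipolar cycloaddition of a nitrile ylide to an alkene. The new bonds are C4-C7 and C5-C8. The product is a five-membered ring that holds a carbon-nitrogen double bond.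

Before any number, let us follow a forecaster who worked from the structures. The forecaster judged this dipole to be high-lying and very reactive. It reasoned that the phenoxy group would make the alkene a poorer partner for donation from the dipole. It also expected the two groups on C7 to add some cost to forming C4-C7. The barrier should therefore sit somewhat above that of the bare alkene case. For the reaction energy, the forecaster reasoned that two pi bonds become two sigma bonds and that a high-energy dipole is quenched. It expected a strongly exothermic step, trimmed slightly by the lost enol-ether conjugation and by the new quaternary centre.

Now we need a convention. Unless the sentence names something else, read every energy as electronic energy at ωB97M-V/def2-TZVP on geometries from B3LYP-D3(BJ)/def2-SVP in the gas phase and every barrier as measured from the separated molecules.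

On that footing the step faces a barrier that comes to 11.9 kcal/mol in electronic energy above the separated molecules at ωB97M-V/def2-TZVP//B3LYP-D3(BJ)/def2-SVP in the gas phase. The blind forecast of 8.0 kcal/mol for the barrier in electronic energy above the separated molecules at ωB97M-V/def2-TZVP//B3LYP-D3(BJ)/def2-SVP in the gas phase came out 3.9 kcal/mol too low.

Next, keep the structures and change the method. On the geometries optimised at B3LYP-D3(BJ)/def2-SVP, the saddle point's and those of the minima on both sides, the barrier in electronic energy above the separated molecules in the gas phase comes to 8.6 kcal/mol at B3LYP-D3(BJ)/def2-SVP, 14.5 kcal/mol at B3LYP/6-31G(d), 6.6 kcal/mol at B3LYP-D3(BJ)/6-31G(d), 7.9 kcal/mol at PBE0-D3(BJ)/def2-SVP and 11.9 kcal/mol at ωB97M-V/def2-TZVP.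

Each of these can be set against the level that made the geometries. In one comparison, set against B3LYP-D3(BJ)/def2-SVP, B3LYP/6-31G(d)//B3LYP-D3(BJ)/def2-SVP raises the barrier, counted from the separated molecules, by 5.9 kcal/mol; both barriers are in electronic energy in the gas phase. In a second, set against B3LYP-D3(BJ)/def2-SVP, B3LYP-D3(BJ)/6-31G(d)//B3LYP-D3(BJ)/def2-SVP lowers the barrier, counted from the separated molecules, by 2.0 kcal/mol; both barriers are in electronic energy in the gas phase. In a third, set against B3LYP-D3(BJ)/def2-SVP, PBE0-D3(BJ)/def2-SVP//B3LYP-D3(BJ)/def2-SVP moves the barrier, counted from the separated molecules, by 0.7 kcal/mol: the two values count as about the same; both barriers are in electronic energy in the gas phase.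

Last come the continuum solvents, two models for each of two solvents. Going from the gas phase to a conductor-like polarizable continuum model of acetonitrile at B3LYP-D3(BJ)/def2-SVP, in electronic energy, raises the barrier, counted from the separated molecules, by 2.3 kcal/mol, and going from the gas phase to the SMD (solvation model based on density) continuum model of acetonitrile at B3LYP-D3(BJ)/def2-SVP, in electronic energy, raises the barrier, counted from the separated molecules, by 1.8 kcal/mol. For the second solvent, going from the gas phase to a conductor-like polarizable continuum model of toluene at B3LYP-D3(BJ)/def2-SVP, in electronic energy, raises the barrier, counted from the separated molecules, by 1.3 kcal/mol, and going from the gas phase to the SMD (solvation model based on density) continuum model of toluene at B3LYP-D3(BJ)/def2-SVP, in electronic energy, moves the barrier, counted from the separated molecules, by 0.9 kcal/mol: the two values count as about the same.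

Now to where the step leads. The path ends with a -67.3 kcal/mol reaction energy in electronic energy between the minima at the two ends of the path at ωB97M-V/def2-TZVP//B3LYP-D3(BJ)/def2-SVP in the gas phase. The level of the geometries has a -59.4 kcal/mol reaction energy in electronic energy between the minima at the two ends of the path at B3LYP-D3(BJ)/def2-SVP in the gas phase. The step also carries a -71.7 kcal/mol reaction energy in electronic energy between the separate, relaxed molecules of the two sides at ωB97M-V/def2-TZVP//B3LYP-D3(BJ)/def2-SVP in the gas phase. The blind forecast of -58.0 kcal/mol for the reaction energy in electronic energy between the separate, relaxed molecules of the two sides at ωB97M-V/def2-TZVP//B3LYP-D3(BJ)/def2-SVP in the gas phase came out 13.7 kcal/mol too high.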